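Reading the labels of `COC(=O)[N-:8][N+:7](C)=[CH2:6].O=C[CH:4]=[CH2:1]>>COC(=O)[N:8]1[N:7](C)[CH2:6][C@@H:4](C=O)[CH2:1]1`, C6-C4 forms and N8-C1 forms, while C6-N7 drops to a single bond and C4-C1 drops to a single bond. The step drawn here, read from left to right, is a 1,3-dipolar cycloaddition of an azomethine imine to an alkene. The left side holds two molecules, the right side one. The first molecule, `[CH2:6]=[N+:7](C)[N-:8]C(=O)OC`, is an open chain built on the three atoms C6, N7 and N8. C6 is a methylene end with two hydrogens, double-bonded to N7. N7 carries a methyl group and the formal positive charge, and a single bond joins it to the neighbouring nitrogen, N8. N8 carries the formal negative charge and a methoxycarbonyl group. The second molecule, `[CH2:1]=[CH:4]C=O`, is an alkene: C1 is its methylene end, and C4 bears one hydrogen and a formyl group. The product, `COC(=O)[N:8]1[CH2:1][C@H:4](C=O)[CH2:6][N:7]1C`, is a neutral molecule with a five-membered ring made of N8, N7, C6, C4 and C1. Each of N7 and N8 now has three single bonds, and the two formal charges are gone. C4, bound to C6, C1, the formyl carbon and one hydrogen, is a stereocentre of the product, drawn in one configuration. Each reaction energy is taken between the separate, relaxed molecules of the two sides; the energies are electronic, in the gas phase; the geometries come from B3LYP-D3(BJ)/def2-SVP and stay the same at both levels. The reaction energy of this step is -40.0 kcal/mol at B3LYP/def2-SVP, -47.2 kcal/mol at B3LYP-D3(BJ)/def2-SVP: the reaction energy shifts by -7.2 kcal/mol. In this class, with 238 steps counted, the same change of level shifts the reaction energy by -8.8 kcal/mol in the median, by -10.7 kcal/mol to -7.3 kcal/mol in eight of ten; this step is among those counted and lies over that span. Given a further step of the class, the reaction energy at B3LYP-D3(BJ)/def2-SVP is estimated as the one at B3LYP/def2-SVP less 8.8 kcal/mol; 1.9 kcal/mol is the margin (how far that span reaches from its median); such a margin covers the move from one level to the other and says nothing of the error left at the second. Applied to this step, the rule turns -40.0 kcal/mol into -48.8 kcal/mol (less 8.8 kcal/mol), where B3LYP-D3(BJ)/def2-SVP gives -47.2 kcal/mol; the two values lie 1.6 kcal/mol apart, inside the margin; since the margin is the span's longer side, a step beyond the end nearer the median can still lie inside it.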